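Student: How high is the barrier when these two molecules swap two hydrogens in one go, and what does the saddle point look like?

Tutor: Let us begin as a forecaster would, with nothing but the drawn structures. The forecaster pictured a closed loop in which one molecule hands over two hydrogens while the other takes them up. It reasoned that the two hydrogens would differ in character. The hydrogen going to oxygen was expected to move as a proton between two electronegative atoms and to be cheap. The hydrogen going to carbon was expected to be hydride-like, and the forecaster mistakenly thought that the carbon would be a reluctant receiver, though formaldehyde's carbon is electrophilic and a good hydride acceptor. The forecaster concluded that this second transfer should carry the larger part of the cost. It reasoned that the energy released on one molecule should be roughly offset by the cost on the other. From that balance the forecaster inferred that the saddle point should lie in the middle of the path. It also expected the new bond to carbon to be still stretched there, and it guessed that the bond from nitrogen to the proton-like hydrogen would be only somewhat lengthened.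

Now to the molecules themselves. To fix the names, partner A is `[NH2:4][NH2:3]`, which bears N4, N3, H4 and H3, and partner B is `[CH2:6]=[O:9]`, which bears C6 and O9. Written with labels, the step is `[O:9]=[CH2:6].[NH2:4][NH2:3]>>[CH3:6][OH:9].[H]/[N:4]=[N:3]/[H]`. Reading the drawing, C6-H4 forms and O9-H3 forms, while H4-N4 breaks and H3-N3 breaks. The reacting atoms N4, N3, H3, O9, C6 and H4 close a ring of six atoms at the saddle point.

Start with the geometry at that point, and with the bond to carbon. The optimised structure has C6-H4 at 1.30 Å at the transition state, on its way to C6-H4 at 1.11 Å at the product end of the path. On this distance, the blind forecast of 1.40 Å for C6-H4 at the transition state is 0.10 Å longer than the calculated value and counts as a hit. Next comes the nitrogen end of the other transfer, which starts from H3-N3 at 1.02 Å at the reactant end of the path. At the top of the path the calculation finds H3-N3 at 1.20 Å at the transition state. The forecast of 1.20 Å for H3-N3 is exactly the calculated value and counts as a hit.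

Lengths alone do not tell how much bonding has changed hands. For that we need bond orders, and a word on definitions: charges are IAO charges and bond orders are Wiberg bond orders in the IAO basis, at B3LYP-D3(BJ)/def2-SVP. Along the hydrogen going to carbon, C6-H4 has covered 56% of the way to its product bond order at the transition state, and H4-N4 has covered 58% of the way to its product bond order. Along the hydrogen going to oxygen, O9-H3 has covered 45% of the way to its product bond order, and H3-N3 has covered 45% of the way to its product bond order. As an overall figure, the four forming and breaking bonds have made 51% of their change in bond order on average. That brings us to where the saddle point sits on the path: the blind forecast that the transition state would be central holds: the transition state is central.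

Your main question was about the height. A convention comes before any energy: barriers are counted from the complex of the two partners; unless something else is named they are given in electronic energy, in the gas phase, at ωB97M-V/def2-TZVP//B3LYP-D3(BJ)/def2-SVP. The two ends of the path are linked by a reaction energy in electronic energy between the minima at the two ends of the path at ωB97M-V/def2-TZVP//B3LYP-D3(BJ)/def2-SVP in the gas phase that comes to 1.7 kcal/mol. Between them the computed profile shows a 39.7 kcal/mol barrier in electronic energy above the complex of the two partners at ωB97M-V/def2-TZVP//B3LYP-D3(BJ)/def2-SVP in the gas phase. Set against that height, the blind forecast of 36.0 kcal/mol for the barrier in electronic energy above the complex of the two partners at ωB97M-V/def2-TZVP//B3LYP-D3(BJ)/def2-SVP in the gas phase lies 3.7 kcal/mol under the calculated value.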